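In `c1ccc(O[C@@H:7]([CH2:4][CH:9]=[CH2:3])[CH:5]=[CH2:6])cc1` the carbon C7 bears the phenoxy oxygen, the vinyl group C5=C6 and the methylene C4 of an allyl group, whose double bond runs from C9 to the terminal C3. The six labelled carbons thus make up a hexadiene chain with C4-C7 as its middle single bond and C3 and C6 as its two ends. On the way to `c1ccc(O/[CH:7]=[CH:5]/[CH2:6][CH2:3][CH:9]=[CH2:4])cc1` C3-C6 forms and C4-C7 breaks. C3-C9 and C5-C6 each drop to a single bond, while C9-C4 and C7-C5 each rise to a double bond, so that the oxygen ends on an alkene carbon. At the transition state the reacting atoms form a ring of six atoms in a boat shape. How high does this saddle point lie, and how far does the answer depend on what is meant by the barrier?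

One convention is needed at the outset: what follows is electronic energy at ωB97M-V/def2-TZVP on geometries from B3LYP-D3(BJ)/def2-SVP in the gas phase wherever nothing else is named, with each barrier counted from the reactant at its lowest located minimum. For this rearrangement the calculation gives a barrier of 47.4 kcal/mol in electronic energy above the reactant at its lowest located minimum at ωB97M-V/def2-TZVP//B3LYP-D3(BJ)/def2-SVP in the gas phase. What does each further kind of energy do to that figure? With the vibrational ground state included, the result is a barrier of 46.0 kcal/mol in electronic energy with zero-point energy above the reactant at its lowest located minimum at ωB97M-V/def2-TZVP//B3LYP-D3(BJ)/def2-SVP in the gas phase. The thermal terms lead on to a barrier of 45.5 kcal/mol in enthalpy above the reactant at its lowest located minimum at ωB97M-V/def2-TZVP//B3LYP-D3(BJ)/def2-SVP in the gas phase. With the entropy term the step shows a barrier of 47.3 kcal/mol in free energy (harmonic, 1 atm) above the reactant at its lowest located minimum at ωB97M-V/def2-TZVP//B3LYP-D3(BJ)/def2-SVP in the gas phase. A different handling of the soft vibrations yields a barrier of 46.8 kcal/mol in free energy (low modes after Grimme, 1 atm) above the reactant at its lowest located minimum at ωB97M-V/def2-TZVP//B3LYP-D3(BJ)/def2-SVP in the gas phase. The standard state of a free energy for a dissolved species is a fixed reference concentration of one mole per litre, in place of the reference pressure used for a gas. Quoted for that state, the same saddle point has a barrier of 46.8 kcal/mol in free energy (low modes after Grimme, 1 M) above the reactant at its lowest located minimum at ωB97M-V/def2-TZVP//B3LYP-D3(BJ)/def2-SVP in the gas phase.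

What do other functionals and basis sets return for identical structures? Set side by side, on the geometries optimised at B3LYP-D3(BJ)/def2-SVP, the saddle point's and those of the minima on both sides, the barrier in electronic energy above the reactant at its lowest located minimum in the gas phase comes to 38.7 kcal/mol at B3LYP-D3(BJ)/def2-SVP, 41.7 kcal/mol at PBE0-D3(BJ)/def2-SVP, 47.2 kcal/mol at ωB97X-D/def2-SVP, 46.6 kcal/mol at ωB97X-D/def2-TZVP and 47.4 kcal/mol at ωB97M-V/def2-TZVP. Against the method of the geometry itself, in electronic energy in the gas phase, the change from B3LYP-D3(BJ)/def2-SVP to PBE0-D3(BJ)/def2-SVP//B3LYP-D3(BJ)/def2-SVP raises the barrier, counted from the reactant at its lowest located minimum, by 3.0 kcal/mol. Likewise, in electronic energy in the gas phase, the change from B3LYP-D3(BJ)/def2-SVP to ωB97X-D/def2-SVP//B3LYP-D3(BJ)/def2-SVP raises the barrier, counted from the reactant at its lowest located minimum, by 8.5 kcal/mol. With the triple-zeta basis, in electronic energy in the gas phase, the change from B3LYP-D3(BJ)/def2-SVP to ωB97X-D/def2-TZVP//B3LYP-D3(BJ)/def2-SVP raises the barrier, counted from the reactant at its lowest located minimum, by 7.9 kcal/mol.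

What remains is the medium. For the aromatic solvent, going from the gas phase to the SMD (solvation model based on density) continuum model of toluene at B3LYP-D3(BJ)/def2-SVP, in electronic energy, moves the barrier, counted from the reactant at its lowest located minimum, by 0.1 kcal/mol, which counts as about the same. For the nitrile solvent, going from the gas phase to the SMD (solvation model based on density) continuum model of acetonitrile at B3LYP-D3(BJ)/def2-SVP, in electronic energy, moves the barrier, counted from the reactant at its lowest located minimum, by 0.4 kcal/mol, which counts as about the same.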